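`C/[N+:9]([O-:7])=[CH:6]/c1ccccc1F.FC(F)C[C:2]#[CH:4]`

The same partner sits in both reactions: `C/[N+:9]([O-:7])=[CH:6]/c1ccccc1F`. I read its reacting atoms. O7 stands on N9, and N9 is double-bonded to C6, which carries the fluorophenyl ring. The other partner in both reactions has a terminal triple bond between C2 and C4, with hydrogen on C4 and a methylene group on C2. The reaction as drawn for the difluoromethyl member is `C/[N+:9]([O-:7])=[CH:6]/c1ccccc1F.FC(F)C[C:2]#[CH:4]>>C[N:9]1[O:7][C:2](CC(F)F)=[CH:4][C@@H:6]1c1ccccc1F`. O7 joins C2 and C6 joins C4. So C6-C4 and O7-C2 form, C2-C4 drops from a triple to a double bond, and C6-N9 drops to a single bond. Five atoms close into a ring: N9, O7, C2, C4 and C6. The same ring closes in both members.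

Now the one change. The difluoromethyl member starts from `FC(F)C[C:2]#[CH:4]`, and the trifluoromethoxy member starts from `FC(F)(F)OC[C:2]#[CH:4]`. The changed group is attached to the methylene carbon, and that carbon is attached to C2. So the change sits off the reacting atoms, one carbon away from C2. I have two questions. What does this change do to the barrier? And what does it do to the new bonds at the saddle point?

I need energies for the first question. The level is ωB97M-V/def2-TZVP//B3LYP-D3(BJ)/def2-SVP in the gas phase, the energies are given in electronic energy and a barrier is counted from the separated molecules, unless something else is named. The barrier comes straight away: going from the trifluoromethoxy member to the difluoromethyl member raises the barrier in electronic energy above the separated molecules at ωB97M-V/def2-TZVP//B3LYP-D3(BJ)/def2-SVP in the gas phase by 1.6 kcal/mol, from 11.3 kcal/mol to 12.9 kcal/mol.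

On to each member's transition state. The bond orders are of Wiberg's kind, in the IAO basis, at B3LYP-D3(BJ)/def2-SVP. On where the saddle point sits along the path, the transition state is early in both members. C2 holds the methylene link. I ask about O7-C2 now, then C6-C4, then how evenly the two change. How far has each come? The two members are about the same in the mean share of their change in bond order that the two forming bonds have made, the share of its change in bond order that C6-C4 has made, the share of its change in bond order that O7-C2 has made and the synchronicity, all at the transition state.

Then I look at where the step ends. The reaction energy in electronic energy between the separate, relaxed molecules of the two sides at ωB97M-V/def2-TZVP//B3LYP-D3(BJ)/def2-SVP in the gas phase for the trifluoromethoxy member, -49.6 kcal/mol, and that for the difluoromethyl member, -49.7 kcal/mol, are about the same.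

One further pair of barriers remains. The barrier in electronic energy above the separated molecules at B3LYP-D3(BJ)/def2-SVP in the gas phase for the trifluoromethoxy member, 7.7 kcal/mol, and that for the difluoromethyl member, 8.5 kcal/mol, are about the same.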